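In `[CH2:4]=[N+:7]=[N-:5].COC(OC)[CH:6]=[C:1](C)C>>COC(OC)[C@H:6]1[N:5]=[N:7][CH2:4][C:1]1(C)C`, C1 of the alkene carries two methyl groups, and C6 carries one hydrogen and a dimethoxymethyl group, an acetal carbon with two oxygens. In the second member the alkene is `C[C:1](C)=[CH:6]CC(C)C`, with an isobutyl group on C6 and everything else unchanged. C4 is the methylene end of the dipole, N5 is its terminal nitrogen, and N7 stands between them. Two bonds form, C4-C1 and N5-C6, so a ring of five atoms closes. The varied group thus sits on an atom that gains a bond.

From the structures the forecaster reasoned that diazomethane would behave as a nucleophilic dipole. Its reactivity should depend on how low the empty orbital of the alkene lies. An alkyl group such as isobutyl would push that orbital up. The acetal carbon should draw electron density away from C6 and pull that orbital down. The forecaster judged that help limited by the distance of the oxygens from the double bond. The forecaster expected the dimethoxymethyl member to have the lower barrier, and it guessed a figure for the gap.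

Energies are given in electronic energy at ωB97M-V/def2-TZVP//B3LYP-D3(BJ)/def2-SVP in the gas phase and a barrier is counted from the separated molecules, unless something else is named. The blind forecast that the dimethoxymethyl member would have the lower barrier holds: the barrier in electronic energy above the separated molecules at ωB97M-V/def2-TZVP//B3LYP-D3(BJ)/def2-SVP in the gas phase for the isobutyl member, 21.0 kcal/mol, is higher than that for the dimethoxymethyl member, 16.9 kcal/mol. On the size of the gap, the blind forecast of 1.5 kcal/mol for the gap by which the dimethoxymethyl member would lie below the other, both barriers taken in electronic energy above the separated molecules at ωB97M-V/def2-TZVP//B3LYP-D3(BJ)/def2-SVP in the gas phase, came out 2.6 kcal/mol too small. From one member to the other, the barrier in electronic energy above the separated molecules at ωB97M-V/def2-TZVP//B3LYP-D3(BJ)/def2-SVP in the gas phase of the isobutyl member lies 4.1 kcal/mol above that of the dimethoxymethyl member.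

By bond order is meant the Wiberg bond order in the IAO basis, by charge the IAO charge, at B3LYP-D3(BJ)/def2-SVP. The varied group stands on C6. The bond to ask about at each saddle point is N5-C6. N5-C6 at the transition state of the dimethoxymethyl member, 2.36 Å, is longer than that bond at the transition state of the isobutyl member, 2.32 Å. For the other forming bond, the optimised structures have a C4-C1 distance of 2.20 Å at the transition state of the dimethoxymethyl member beside a C4-C1 distance of 2.23 Å at the transition state of the isobutyl member. On C6 itself, the charge on C6 at the transition state of the dimethoxymethyl member, -0.22 e, is more negative than that at the transition state of the isobutyl member, -0.17 e. Elsewhere among the reacting atoms, the two members are about the same in the charge on C4, the charge on N5 and the charge on C1, all at the transition state. As for the position on the path, the transition state is early in both members.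

The step ends in the ring, drawn for the dimethoxymethyl member as `COC(OC)[C@H]1N=NCC1(C)C`, and the reaction energy in electronic energy between the separate, relaxed molecules of the two sides at ωB97M-V/def2-TZVP//B3LYP-D3(BJ)/def2-SVP in the gas phase for the isobutyl member, -37.9 kcal/mol, is higher than that for the dimethoxymethyl member, -40.0 kcal/mol. A second pair of barriers closes the comparison: the barrier in electronic energy above the separated molecules at B3LYP-D3(BJ)/def2-SVP in the gas phase for the dimethoxymethyl member, 13.6 kcal/mol, is lower than that for the isobutyl member, 17.4 kcal/mol.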